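The question is how high the barrier of this step stands, and how its value depends on what is counted. In `c1ccc([N+:3](=[CH2:9])[O-:8])cc1.CCOC[C:5]#[CH:4]>>CCOC[C:5]1=[CH:4][CH2:9][N:3](c2ccccc2)[O:8]1`, N3 carries a phenyl group and is bonded to O8 and to the methylene end C9, while the alkyne end C4 bears a hydrogen and C5 bears the ethoxymethyl group. The bonds C9-C4 and O8-C5 form. C9-N3 drops to a single bond, and the triple bond of the alkyne becomes the double bond of the new ring.

The step drawn here, read from left to right, is a 1,3-dipolar cycloaddition of a nitrone to an alkyne.

The forecaster reasoned that the phenyl group on nitrogen should stabilise the dipole somewhat and make it slightly less reactive. The forecaster judged the alkyne essentially unactivated. It expected a moderately large frontier-orbital gap. It expected a barrier above that of the corresponding alkene additions. The forecaster reasoned that trading two pi bonds for two new sigma bonds should be strongly exothermic. It thought the weak nitrogen-oxygen bond and the lost conjugation of the phenyl group should limit that gain. It expected an alkyne to release more energy than an alkene.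

Any number first needs a convention: unless something else is named, barriers are counted from the separated molecules and given in electronic energy, in the gas phase, at ωB97M-V/def2-TZVP//B3LYP-D3(BJ)/def2-SVP. The calculation gives an 8.0 kcal/mol barrier above the separated molecules, in electronic energy at ωB97M-V/def2-TZVP//B3LYP-D3(BJ)/def2-SVP in the gas phase. The blind forecast of 18.0 kcal/mol for the barrier in electronic energy above the separated molecules at ωB97M-V/def2-TZVP//B3LYP-D3(BJ)/def2-SVP in the gas phase proved 10.0 kcal/mol too high.

The kind of energy is the first thing to vary. Zero-point energy comes next, with a 9.0 kcal/mol barrier above the separated molecules, in electronic energy with zero-point energy at ωB97M-V/def2-TZVP//B3LYP-D3(BJ)/def2-SVP in the gas phase. Enthalpy brings an 8.7 kcal/mol barrier above the separated molecules, in enthalpy at ωB97M-V/def2-TZVP//B3LYP-D3(BJ)/def2-SVP in the gas phase. Free energy brings a 21.2 kcal/mol barrier above the separated molecules, in free energy (harmonic, 1 atm) at ωB97M-V/def2-TZVP//B3LYP-D3(BJ)/def2-SVP in the gas phase. In the treatment of low modes after Grimme, the entropy of each vibration lies between that of a harmonic oscillator and that of a free rotor, the softer the vibration the closer to the rotor, while zero-point energy and enthalpy stay harmonic. That treatment yields a 22.5 kcal/mol barrier above the separated molecules, in free energy (low modes after Grimme, 1 atm) at ωB97M-V/def2-TZVP//B3LYP-D3(BJ)/def2-SVP in the gas phase. The standard state is the remaining choice, and the harmonic treatment then has a 19.3 kcal/mol barrier above the separated molecules, in free energy (harmonic, 1 M) at ωB97M-V/def2-TZVP//B3LYP-D3(BJ)/def2-SVP in the gas phase. The same change under low modes after Grimme yields a 20.6 kcal/mol barrier above the separated molecules, in free energy (low modes after Grimme, 1 M) at ωB97M-V/def2-TZVP//B3LYP-D3(BJ)/def2-SVP in the gas phase.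

The method can vary while the geometries stay fixed. Keeping the structures of the saddle point and of the minima on both sides as B3LYP-D3(BJ)/def2-SVP gave them, the barrier in electronic energy above the separated molecules in the gas phase is 2.9 kcal/mol at B3LYP-D3(BJ)/def2-SVP, 4.9 kcal/mol at M06-2X/6-31G(d), 8.9 kcal/mol at M06-2X/def2-TZVP, 5.9 kcal/mol at ωB97X-D/def2-SVP and 8.0 kcal/mol at ωB97M-V/def2-TZVP. Each value can also be read against the level of the geometries. With B3LYP-D3(BJ)/def2-SVP as the reference, M06-2X/6-31G(d)//B3LYP-D3(BJ)/def2-SVP gives a barrier, counted from the separated molecules, that is 2.0 kcal/mol higher, in electronic energy in the gas phase. Next, with B3LYP-D3(BJ)/def2-SVP as the reference, ωB97X-D/def2-SVP//B3LYP-D3(BJ)/def2-SVP gives a barrier, counted from the separated molecules, that is 3.0 kcal/mol higher, in electronic energy in the gas phase. Likewise, with B3LYP-D3(BJ)/def2-SVP as the reference, M06-2X/def2-TZVP//B3LYP-D3(BJ)/def2-SVP gives a barrier, counted from the separated molecules, that is 6.0 kcal/mol higher, in electronic energy in the gas phase.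

Solvent enters last, through two continuum models and two media. Going from the gas phase to a conductor-like polarizable continuum model of acetonitrile at B3LYP-D3(BJ)/def2-SVP, in electronic energy, raises the barrier, counted from the separated molecules, by 2.8 kcal/mol, and going from the gas phase to the SMD (solvation model based on density) continuum model of acetonitrile at B3LYP-D3(BJ)/def2-SVP, in electronic energy, raises the barrier, counted from the separated molecules, by 1.9 kcal/mol. For the second medium, going from the gas phase to a conductor-like polarizable continuum model of toluene at B3LYP-D3(BJ)/def2-SVP, in electronic energy, raises the barrier, counted from the separated molecules, by 1.5 kcal/mol, and going from the gas phase to the SMD (solvation model based on density) continuum model of toluene at B3LYP-D3(BJ)/def2-SVP, in electronic energy, raises the barrier, counted from the separated molecules, by 1.2 kcal/mol.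

What remains is where the step leads. The path has a reaction energy that comes to -49.8 kcal/mol between the minima at the two ends of the path, in electronic energy at ωB97M-V/def2-TZVP//B3LYP-D3(BJ)/def2-SVP in the gas phase. The geometry's own level gives a reaction energy that comes to -50.1 kcal/mol between the minima at the two ends of the path, in electronic energy at B3LYP-D3(BJ)/def2-SVP in the gas phase. The step has a reaction energy that comes to -55.1 kcal/mol between the separate, relaxed molecules of the two sides, in electronic energy at ωB97M-V/def2-TZVP//B3LYP-D3(BJ)/def2-SVP in the gas phase. The blind forecast of -30.0 kcal/mol for the reaction energy in electronic energy between the separate, relaxed molecules of the two sides at ωB97M-V/def2-TZVP//B3LYP-D3(BJ)/def2-SVP in the gas phase proved 25.1 kcal/mol too high.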